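`CC(C)(CO)[OH:8].[N:9]#[N:5]>>CC(C)(CO)[O:8]/[N:9]=[N:5]\[H]` is drawn as the addition of a diol's tertiary hydroxyl group across the triple bond of dinitrogen. Of the hydroxyl's oxygen-hydrogen bond, the new bond from that oxygen to nitrogen and the new bond from hydrogen to the other nitrogen, which has come furthest at the transition state? The diol `CC(C)(CO)[OH:8]` carries two methyl groups and a hydroxymethyl group on the carbinol carbon; with `[N:9]#[N:5]` it gives the diazene ether `CC(C)(CO)[O:8]/[N:9]=[N:5]\[H]`. N5-H8 forms, O8-N9 forms, and O8-H8 breaks, in a ring of four reacting atoms at the transition state. For the hydroxyl group and dinitrogen, the reactant end of the path is one complex in which the two partners lie side by side.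

In the order reactant end of the path, transition state, product end, the bonds that change have these Wiberg orders (IAO basis, at B3LYP-D3(BJ)/def2-SVP): N5-H8 0.00, 0.65, 0.88; O8-N9 0.00, 0.53, 1.02; O8-H8 0.87, 0.24, 0.03; N9-N5 3.00, 2.42, 1.97. O8-H8 is the bond of the tertiary hydroxyl group, and O8-N9 joins that oxygen to one end of dinitrogen; among the bonds that form or break the one furthest along at the transition state is O8-H8, which breaks, at 75% of its change in bond order; the one least far along is O8-N9, which forms, at 52%.

Atom by atom, the IAO charge, at B3LYP-D3(BJ)/def2-SVP, in e at the reactant end of the path, the transition state, the product end: H8 0.33, 0.28, 0.21; O8 -0.54, -0.51, -0.32; N9 0.00, 0.12, 0.08; N5 0.00, -0.10, -0.25. N5 is the nitrogen that receives the hydroxyl hydrogen H8 and ends as the terminal atom of the diazene group; the largest shift toward negative charge among the named atoms on the way to the transition state is N5's: 0.10 e. Its neighbour N9 is the nitrogen bonded to the ether oxygen O8 in the product, and on the way to the transition state N9 has become more positive by 0.12 e: the largest such shift among the named atoms. With the diol and dinitrogen taken as whole molecules, neither partner's net charge reaches 0.05 e at the transition state. Reactant end of the path, transition state, product end: in that order, the sum of the Wiberg orders of the changing bonds that end at one atom: N5 (N5-H8 and N9-N5): 3.00, 3.07, 2.85, the transition state's neither the lowest nor the highest of the three by as much as 0.10; N9 (O8-N9 and N9-N5): 3.00, 2.95, 2.99, all three within 0.10 of each other.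

For this addition of the hydroxyl group across dinitrogen the calculation gives a barrier of 94.7 kcal/mol in electronic energy above the separated molecules at ωB97M-V/def2-TZVP//B3LYP-D3(BJ)/def2-SVP in the gas phase.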